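How far must one bond of a four-membered ring stretch before the ring gives way, and at what cost?

The reaction as drawn is `c1ccc(O[C@@H:9]2[N:2]=[CH:3][CH2:4]2)cc1>>c1ccc(O/[CH:9]=[N:2]/[CH:3]=[CH2:4])cc1`. As drawn, from left to right, this step is a four-electron ring opening of a 1-azetine.

Start with the reactant, `[CH:3]1=[N:2][C@@H:9](Oc2ccccc2)[CH2:4]1`. It is a ring of four atoms, one of them nitrogen. Going round it, C9 carries a hydrogen and the phenoxy group and is bonded to N2 and C4. N2 is double-bonded to C3, and C3 is joined to C4, a methylene carbon. In the open chain on the right, the phenoxy group still stands on C9, and the atoms run C9, N2, C3, C4 in a line.

Comparing the two drawings gives the list of changes. C4-C9 breaks, and no new bond forms. C4-C3 rises to a double bond, N2-C9 rises to a double bond, and C3-N2 drops to a single bond. The oxygen of the phenoxy group sits on C9, one end of the bond that breaks.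

That leaves several things to establish. Does C4-C9 part on its own, leaving an intermediate on the way to the chain, or does the whole reorganisation run as one event? The path has a single stage.

Next, how long is the breaking bond at the saddle point? The ring starts with a C4-C9 distance of 1.56 Å at the reactant end of the path and reaches a C4-C9 distance of 2.06 Å at the transition state.

A distance alone cannot say how the electrons have redistributed, so bond orders are needed. Here the charges are IAO charges and the bond orders are of Wiberg's kind, in the IAO basis, at B3LYP-D3(BJ)/def2-SVP. The structure at the saddle point has a C4-C9 bond order of 0.54 at the transition state. Around it stand a C4-C3 bond order of 1.34, an N2-C9 bond order of 1.25 and a C3-N2 bond order of 1.57.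

How far along the way does that place the saddle point? C4-C9 stands at 47% of its change in bond order, and the transition state is central.

Does charge collect on either end of the parting bond? The calculation sets C4 with a charge of -0.31 e at the reactant end of the path beside C4 with a charge of -0.38 e at the transition state. The other end, which bears the phenoxy group, shows C9 with a charge of 0.20 e at the reactant end of the path beside C9 with a charge of 0.22 e at the transition state.

Only now can the cost be asked for, and its terms need stating: barriers are counted from the minimum at the reactant end of the path; unless something else is named they are given in electronic energy, in the gas phase, at PBE0-D3(BJ)/def2-SVP//B3LYP-D3(BJ)/def2-SVP. How high is the climb? For this step the calculation gives a barrier of 25.0 kcal/mol in electronic energy above the minimum at the reactant end of the path at PBE0-D3(BJ)/def2-SVP//B3LYP-D3(BJ)/def2-SVP in the gas phase.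

And where does the step end? The path finishes at the open chain `C=C/N=C/Oc1ccccc1`, with a reaction energy of -10.8 kcal/mol in electronic energy between the minima at the two ends of the path at PBE0-D3(BJ)/def2-SVP//B3LYP-D3(BJ)/def2-SVP in the gas phase.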